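In the reactant `C[O:4][C:3](=[O:7])/[C:6](O)=[CH:5]/N` the methoxy oxygen O4 is bonded to the carbonyl carbon C3, which also carries the doubly bonded oxygen O7. C3 is joined to C6, an alkene carbon that bears a hydroxyl group. C6 is doubly bonded to C5, and C5 carries one hydrogen and an amino group. In the product `C[O:4][CH:5](N)[C:6](O)=[C:3]=[O:7]` the methoxy group sits on C5, now a saturated carbon with four single bonds, and the atoms C6, C3 and O7 form a ketene unit. Two bonds are exchanged as drawn: C5-O4 forms and C3-O4 breaks. Beside them C6-C5 drops to a single bond and C3-C6 rises to a double bond. The reacting atoms O4, C3, C6 and C5 close a ring of four atoms at the transition state, so the methoxy group travels from one end of a chain of three carbons to the other.

From the structures alone a forecaster expected a costly shift that the substituents would ease. The forecaster reasoned that the amino lone pair would push into the double bond and give C5 the character of an iminium carbon, a landing site for oxygen. It reasoned that C6 would then feed electrons toward C3 as O4 departs. The forecaster pictured the acyl-oxygen bond stretching first, with the closure at C5 expected only afterwards. The path should therefore pass through its single transition state as two recognizable stages, in the forecaster's view. The forecaster judged that the product gives up the stabilization of the conjugated ester, so the step should be uphill. From this the forecaster inferred that the transition state should come late and look like the product. The barrier was expected to stay high in spite of the help from the amino group, since a strong bond would have to be broken.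

The path can now be followed from the reactant end. Two conventions apply throughout: energies are given in electronic energy at B3LYP-D3(BJ)/def2-SVP in the gas phase, unless something else is named, and a barrier is counted from the minimum at the reactant end of the path; by bond order is meant the Wiberg bond order in the IAO basis, by charge the IAO charge. The thing to look at near the start is the distance from O4 to its two carbon partners: at 1% of the stretch of the path in which the bonds change the electronic energy at B3LYP-D3(BJ)/def2-SVP in the gas phase is 14.8 kcal/mol above the minimum at the reactant end of the path, with C5-O4 at 2.56 Å (bond order 0.02), C3-O4 at 1.39 Å (0.96). The next place to look is the top of the profile, where O4 stands between C3 and C5: at 71% of that stretch the energy is 60.9 kcal/mol, with C5-O4 at 1.81 Å (bond order 0.47), C3-O4 at 1.70 Å (0.52). Where does the saddle point lie? The transition state lies at 71% of the stretch of the path in which the bonds change. Regarding its position, the blind forecast that the transition state would be late does not hold: judged by how far the bond changes have come, the transition state is central. How do the two bonds to O4 share the journey? The forecast that C3-O4 would change before C5-O4 along the path does not hold: along the path C3-O4 and C5-O4 change together. As for the form of the profile, the forecast that the path would run in two stages does not hold: the path runs in one stage. What remains is the height of the climb. The computed path has a barrier in electronic energy above the minimum at the reactant end of the path at B3LYP-D3(BJ)/def2-SVP in the gas phase that comes to 60.9 kcal/mol. A single-point energy on the same geometries yields a barrier in electronic energy above the minimum at the reactant end of the path at ωB97M-V/def2-TZVP//B3LYP-D3(BJ)/def2-SVP in the gas phase that comes to 61.0 kcal/mol. The blind forecast of 38.0 kcal/mol for the barrier in electronic energy above the minimum at the reactant end of the path at B3LYP-D3(BJ)/def2-SVP in the gas phase came out 22.9 kcal/mol too low.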